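Student: How close can one get to the boat transition state of this rearrangement from the drawn structures alone?

The forecaster thought at once of a shift in which six atoms pass bonding around a ring. Let me lay out the structures and then go through the reasoning. The reactant is `CCC/[CH:6]=[CH:7]/[O:2][CH2:9][CH:1]=[CH2:5]` and the product is `CCC[C@H:6]([CH2:5][CH:1]=[CH2:9])[CH:7]=[O:2]`. In the reactant, O2 links two pieces: on one side the methylene carbon C9, which carries the C1 and C5 alkene, and on the other side C7, which is doubly bonded to C6. C6 bears the propyl chain. In the product, C6 is tied to C5, O2 sits in an aldehyde group on C7, and the remaining alkene lies between C1 and C9. From the drawings alone, then, C6-C5 forms and O2-C9 breaks. C7-O2 rises to a double bond and so does C9-C1. C6-C7 drops to a single bond, and C1-C5 drops to a single bond too. The reacting atoms make a ring of six atoms at the saddle point, and the path asked about is the boat.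

Now the reasoning from structures only. The forecaster reasoned that the boat would cost more than the chair arrangement of the same ring. It thought that the propyl group on C6 would add a further cost in the boat, so it expected the barrier to sit above what it assumed for the unsubstituted chair case. The forecaster judged that nothing strongly polarizing stands on the reacting atoms. It expected the new carbon-carbon contact to be still long at the saddle point, and it expected the carbon-oxygen bond to be stretched but still recognisable. The forecaster argued that a carbonyl group appears and a carbon-carbon bond replaces a carbon-oxygen bond, so the reaction should release a good deal of energy. It concluded that the transition state would therefore be early.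

So much for what the drawings suggest to a careful reader. Let us turn to the optimised geometry, taking the new bond to begin with. In the product this contact is an ordinary single bond, with C6-C5 at 1.53 Å at the product end of the path. The saddle point has C6-C5 at 2.44 Å at the transition state. The forecast of 2.30 Å for C6-C5 is 0.14 Å shorter than the calculated value and counts as a hit.

The other bond to ask about is the one to oxygen. The calculation starts from O2-C9 at 1.42 Å at the reactant end of the path. In the boat it finds O2-C9 at 1.98 Å at the transition state. On this distance, the forecast of 1.95 Å for O2-C9 is 0.03 Å shorter than the calculated value and counts as a hit.

Lengths tell where the atoms stand; bond orders tell how much bonding has moved. A word on definitions: bond orders are Wiberg bond orders in the IAO basis and charges are IAO charges, at B3LYP-D3(BJ)/def2-SVP. Counted this way, C6-C5 has covered 28% of the way to its product bond order at the transition state, and O2-C9 has covered 59% of the way to its product bond order. Around the rest of the ring the computed structure shows a C7-O2 bond order of 1.42 and a C6-C7 bond order of 1.48 on the oxygen side. The allyl side has a C9-C1 bond order of 1.41 and a C1-C5 bond order of 1.55. For the pair as a whole, on average the two forming and breaking bonds stand at 44% of their change in bond order. As for where that places the saddle point along the path, the blind forecast that the transition state would be early does not hold: this is a central transition state.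

What remains is the energy, and here a convention is needed: unless something else is named, an energy here is an electronic energy at ωB97M-V/def2-TZVP on geometries from B3LYP-D3(BJ)/def2-SVP in the gas phase, and a barrier is counted from the minimum at the reactant end of the path. The two ends of the path are separated by a reaction energy of -17.9 kcal/mol in electronic energy between the minima at the two ends of the path at ωB97M-V/def2-TZVP//B3LYP-D3(BJ)/def2-SVP in the gas phase. How high is the climb to the boat? The functional used for the geometry itself yields a 30.3 kcal/mol barrier in electronic energy above the minimum at the reactant end of the path at B3LYP-D3(BJ)/def2-SVP in the gas phase. The reference method returns a 36.4 kcal/mol barrier in electronic energy above the minimum at the reactant end of the path at ωB97M-V/def2-TZVP//B3LYP-D3(BJ)/def2-SVP in the gas phase. The blind forecast of 33.0 kcal/mol for the barrier in electronic energy above the minimum at the reactant end of the path at ωB97M-V/def2-TZVP//B3LYP-D3(BJ)/def2-SVP in the gas phase lies 3.4 kcal/mol under the calculated value.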